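Bonds to make and break in `COC(=O)[N:1]=[N+:9]=[N-:5].CC(=O)[C:7](C)=[CH2:4]>>COC(=O)[N:1]1[N:9]=[N:5][CH2:4][C@@:7]1(C)C(C)=O`: N1-C7 forms and N5-C4 forms, and no bond on the drawing breaks outright. One molecule is an azide, a chain of three nitrogens, N1, N9 and N5, with a formal plus charge on N9 and a formal minus charge on N5. N1 is the end that carries a methoxycarbonyl group, joined through its carbonyl carbon; N5 carries no group. The other molecule is an unsaturated ketone: C4 is a bare methylene end, double-bonded to C7, and C7 carries a methyl group and an acetyl group. Elsewhere in the azide and the alkene, N1-N9 drops to a single bond and C7-C4 drops to a single bond, and the formal charges on N9 and N5 disappear. The product has a new ring of five atoms, with N9 and N5 joined by a double bond; C4 is now a methylene bonded to N5, and C7 is a stereocentre bearing N1, C4, the methyl group and the acetyl group. The transition state taken here is s-cis: the oxygen of the carbonyl group on C7 stands on the same side of its bond to C7 as the double bond C7-C4.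

31 reactions that we have computed ourselves make up a card (a summary in numbers, counted over reactions of one class) of this reaction's class: each is, as drawn, a 1,3-dipolar cycloaddition of an azide to an alkene; without exception they pair an azide with 1,1-dicyanoethene or a 1,1-disubstituted alkene; for each the path counted is the one that bonds the substituted carbon of the alkene to the substituted nitrogen of the azide. Energies are electronic energies at ωB97M-V/def2-TZVP//B3LYP-D3(BJ)/def2-SVP in the gas phase; a barrier counts from the separated molecules. On the card the middle eight tenths of the barriers run from 16.0 kcal/mol to 20.4 kcal/mol, around a median of 17.8 kcal/mol. Estimating each member by the median of all the others gives a mean absolute error of 1.3 kcal/mol, and 77% of the members come out within two kcal/mol. Without this reaction in the count the card's median, its estimate, is 17.7 kcal/mol. Calculated, this reaction's barrier is 19.7 kcal/mol. Held against the range that eight in ten of the card's barriers fill, this barrier lies inside it. At 2.0 kcal/mol too low, the estimate's miss is larger than the card's mean error of 1.3 kcal/mol. At the saddle point, for N1-C7 the card's middle eight tenths run from 2.17 Å to 2.32 Å, the card's estimate is 2.20 Å, the calculated length 2.23 Å; for N5-C4 the card's middle eight tenths run from 1.88 Å to 2.10 Å, the card's estimate is 2.02 Å, the calculated length 2.04 Å. Which of the two forming bonds is the longer, the estimate has right: N1-C7.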